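A: The forecaster had the drawn structures, the list of bonds that change, the level and the medium. It had no number from the calculation. The step as drawn: `CC(=O)N(C)c1cccc(-[n:7]2[n:5][n:8][c:3](C)[n:6]2)c1>>CC(=O)N(C)c1cccc([N-:7][N+:6]#[C:3]C)c1.[N:5]#[N:8]`.

B: What can anyone read off that drawing?

A: The ring on the left has five atoms, four nitrogens and one carbon. N7 carries a benzene ring, and the acetamide group stands meta on that benzene ring. C3 carries the methyl group. Two ring bonds must break, C3-N8 and N7-N5. N5 and N8 leave as dinitrogen, while N7, N6 and C3 stay joined as a chain with the aryl ring at one end and the methyl group at the other. The step drawn here, read from left to right, is a loss of dinitrogen from a 2,5-disubstituted tetrazole to a nitrile imine.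

B: What look did the forecaster give the saddle point?

A: The forecaster reasoned that making dinitrogen and a nitrile imine from that ring would be uphill, so the transition state should resemble the products. It judged that both breaking bonds should be stretched beyond single-bond length.

B: Which of the two should be the longer there?

A: The forecaster thought the nitrogen-nitrogen bond the weaker one, and it argued that the aryl group would accommodate the charge on N7. It expected N7-N5 to be the longer at the saddle, with C3-N8 slightly shorter. It expected a definite length for each bond and a late transition state.

B: And what should the energy cost be?

A: The forecaster reasoned that the aromatic ring would be lost, and it expected the incipient triple bond of dinitrogen to repay that loss only in part. The forecaster reasoned that entropy would help the fragmentation, so the free-energy barrier should sit somewhat below the enthalpic one. From this the forecaster inferred a single figure for the free energy of activation.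

B: Then let us turn to the calculation. What is the footing for its energies?

A: Energies are given in free energy (low modes after Grimme, 1 M) at B3LYP-D3(BJ)/def2-SVP in the gas phase, unless something else is named, and a barrier is counted from the minimum at the reactant end of the path.

B: How do the two ends of the path compare?

A: The calculation gives a reaction energy in free energy (low modes after Grimme, 1 M) between the minima at the two ends of the path at B3LYP-D3(BJ)/def2-SVP in the gas phase that comes to 10.0 kcal/mol.

B: What lies between those ends?

A: The saddle point carries a single imaginary frequency of 440i cm-1, and the path runs in one stage. The climb to it is a barrier in free energy (low modes after Grimme, 1 M) above the minimum at the reactant end of the path at B3LYP-D3(BJ)/def2-SVP in the gas phase that comes to 34.2 kcal/mol. The blind forecast of 35.0 kcal/mol for the barrier in free energy (low modes after Grimme, 1 M) above the minimum at the reactant end of the path at B3LYP-D3(BJ)/def2-SVP in the gas phase lies 0.8 kcal/mol over the calculated value and counts as a hit.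

B: Now the geometry, starting with the bond to the ring carbon.

A: The path takes this bond from C3-N8 at 1.36 Å at the reactant end of the path to C3-N8 at 1.78 Å at the transition state. The forecast of 1.95 Å for C3-N8 is 0.17 Å longer than the calculated value.

B: And the bond to the aryl-bearing nitrogen?

A: Here the span runs from N7-N5 at 1.33 Å at the reactant end of the path to N7-N5 at 2.19 Å at the transition state. The forecast of 2.10 Å for N7-N5 is 0.09 Å shorter than the calculated value and counts as a hit.

B: What lies beyond the lengths?

A: Charges are IAO charges and bond orders are Wiberg bond orders in the IAO basis. The bond order of N7-N5 at the transition state, 0.31, is smaller than that of C3-N8, 0.54. The same structure has a C3-N6 bond order of 1.91 at the transition state and an N5-N8 bond order of 2.52.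

B: What happens to the charges on the nitrogens of the breaking bonds?

A: For N7 the path runs from a charge of 0.15 e on N7 at the reactant end of the path to a charge of -0.18 e on N7 at the transition state. For N8 it runs from a charge of -0.21 e on N8 at the reactant end of the path to a charge of -0.05 e on N8 at the transition state.

B: How far have the two breaking bonds come at the saddle, and what does the motion across it look like?

A: C3-N8 has made 60% of its change in bond order, and N7-N5 has made 76% of its change in bond order. The two breaking bonds have made 68% of their change in bond order on average. The step has a synchronicity of 0.88 at the transition state. Of the stretching of the two breaking bonds in the imaginary mode, C3-N8 makes up 88%. Along the path N7-N5 changes before C3-N8.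

B: And the position of the saddle along the path?

A: The blind forecast that the transition state would be late holds: the transition state is late.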